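`[CH2:7]=[O+:1][O-:6].C[C:5](C)=[CH:4]C=O>>C[C:5]1(C)[CH2:7][O:1][O:6][C@@H:4]1C=O`

`[CH2:7]=[O+:1][O-:6].CC(=O)OC[CH:4]=[C:5](C)C>>CC(=O)OC[C@@H:4]1[O:6][O:1][CH2:7][C:5]1(C)C`

Taken from left to right as drawn, the one reaction is a 1,3-dipolar cycloaddition of a carbonyl oxide to an alkene and so is the other.

The formyl member and the acetoxymethyl member have the same carbonyl oxide on the left-hand side: a methylene carbon, C7, double-bonded to O1, which carries a positive charge, and O1 singly bonded to O6, which carries a negative charge. Beside it, each member has an alkene with a double bond between C5 and C4, two methyl groups on C5 and one hydrogen on C4. On the right-hand side of each reaction stands one molecule with a five-membered ring of three carbons and two oxygens, the two oxygens bonded to each other. The ring runs C5, C7, O1, O6, C4 and back to C5. Two bonds are new on that side: C7-C5 and O6-C4. C7-O1 drops to a single bond, and C5-C4 drops to a single bond. The charges on O1 and O6 are gone. The one changed group stands on C4: a formyl group in the formyl member, and in the acetoxymethyl member an acetoxymethyl group, attached through its methylene carbon. On the left-hand side the group is bonded directly to an alkene carbon whose bonds change. On the right-hand side that same carbon, C4, is a ring atom, and the group is its substituent.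

The level B3LYP-D3(BJ)/def2-SVP and electronic energy are common to the four reaction energies; a reaction energy is, for both members, the difference between the separate, relaxed molecules of the two sides, left-hand side subtracted from right-hand side; which member has the lower, that is the more negative, reaction energy is said only for differences above 1.0 kcal/mol; structures are not part of the comparison: reactants and products are the gas-phase ones in both media.

The reaction energies in the gas phase are -59.7 kcal/mol (the formyl member) and -65.5 kcal/mol (the acetoxymethyl member); the two differ by 5.8 kcal/mol, with the acetoxymethyl member the lower.

Taken in a conductor-like polarizable continuum model of toluene, the reaction energy is -57.1 kcal/mol in the formyl member's case and -63.5 kcal/mol in the acetoxymethyl member's, so that the acetoxymethyl member lies 6.4 kcal/mol lower.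

Run the acetoxymethyl member's reaction forwards and the formyl member's backwards, on paper: the energy of that exchange is the acetoxymethyl member's reaction energy less the formyl member's.

The formyl member's reaction energy shifts by +2.6 kcal/mol between the gas phase and the conductor-like model of toluene; the acetoxymethyl member's shifts by +2.0 kcal/mol: the difference goes from -5.8 kcal/mol to -6.4 kcal/mol, a change of 0.6 kcal/mol.

In this class, where 196 pairs of 175 reactions are counted, a pair's difference changes by a median of 0.3 kcal/mol, against 2.3 kcal/mol for a reaction energy alone, both as sizes; in eight pairs out of ten the change is 0.6 kcal/mol or less; ranking is possible in the gas phase for 136 pairs: in the conductor-like model of toluene the ranking comes out the same in 130, opposite in none, too close to call in 6; that count includes this pair.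

On a further pair from this class, carry the difference in the gas phase over unchanged; eight times out of ten the difference in the conductor-like model of toluene lies within 0.6 kcal/mol of that; the ranking is kept in 130 of 136 ranked pairs; the 0.3 kcal/mol of a difference compares with 2.3 kcal/mol for a reaction energy on its own: at least double; the 0.6 kcal/mol reflects how the differences scatter, not how accurate the continuum model is.

Held against that rule, this pair's difference changes by 0.6 kcal/mol, within the rule's 0.6 kcal/mol; the acetoxymethyl member stays the lower member, in the gas phase and in the conductor-like model of toluene.

How often such an estimate holds was counted on some computed cases of the class; for further cases it may hold less often.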